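Bonds to account for in `CC(C)[N+:9]([BH3-:4])=[CH2:6]>>CC(C)[N:9]([BH2:4])[CH3:6]`: H4-C6 has to form and B4-H4 has to break. As drawn, from left to right, this step is a hydride shift from boron to carbon in the Lewis adduct of a borane and an imine. The step starts from the Lewis adduct of the borane and the imine, and the B-N bond stays; the saddle point and the path are computed here for that adduct alone, in the gas phase. Left side first, as drawn. The reactant is a single molecule, with a formal plus charge on N9 and a formal minus charge on B4. B4 carries three hydrogens, and H4 is one of them. C6 is a methylene end, double-bonded to N9. N9 also bears an isopropyl group. The product on the right is again a single molecule, and it is uncharged at every atom as drawn. The hydrogen H4 is bonded to B4 on the left and to C6 on the right. C6-N9 drops to a single bond. On the product side B4 holds two hydrogens. C6 on that side is a methyl carbon with three hydrogens, H4 among them. A single level serves throughout, B3LYP-D3(BJ)/def2-SVP in the gas phase, for geometries and harmonic frequencies too; a reaction energy here is the product side's energy less the reactant side's, taken between the reactant and the product, each at its lowest located minimum; the class is one in which one molecule becomes another. In electronic energy the reaction energy is -29.3 kcal/mol, with zero-point energy -27.4 kcal/mol: this step's correction comes to +1.9 kcal/mol. The correction is a change in zero-point energy, the energy that every vibration keeps even at absolute zero: no molecule is gained or lost here, so the correction reflects stiffer or softer vibrations, not more or fewer of them. For the 17,607 computed steps of whatever class in which one molecule becomes another, the largest with 26 non-hydrogen atoms, the median correction is 0.0 kcal/mol, four in five from -0.9 kcal/mol to +1.9 kcal/mol; for any such step of a class not counted here the rule by the count of molecules lets the electronic reaction energy stand as the estimate; margin 1.9 kcal/mol. In this class by itself 108 steps are counted: a median correction of +1.9 kcal/mol, with four in five from +1.1 kcal/mol to +2.8 kcal/mol; this step lies inside that range. The reaction energy with zero-point energy of a further step of this class is estimated as its electronic reaction energy plus 1.9 kcal/mol, the margin being 0.9 kcal/mol, and at least four in five of the counted corrections lie that near the median; both margins are on the correction between the two kinds of energy, neither on the level's own error. Here the rule by the count of molecules leaves -29.3 kcal/mol as it stands, and the calculation gives -27.4 kcal/mol: a gap of 1.9 kcal/mol, inside that rule's margin of 1.9 kcal/mol. The class's rule on this step: -29.3 kcal/mol plus 1.9 kcal/mol gives -27.4 kcal/mol, which is the computed value to the tenth; here the class's rule comes nearer.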